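`C[C@@H:6]1[S:5][CH:4]=[C:3]1c1ccccn1>>C/[CH:6]=[C:3](\c1ccccn1)[CH:4]=[S:5]`

`C[C@H:6]1[S:5][CH:4]=[C:3]1c1ccco1>>C/[CH:6]=[C:3](\c1ccco1)[CH:4]=[S:5]`

Taken from left to right as drawn, the one reaction is a four-electron ring opening of a 2H-thiete and so is the other.

One group is changed between the two reactions: the 2-pyridyl member has a 2-pyridyl ring on C3, the 2-furyl member a 2-furyl ring on C3. On the left-hand side of each reaction stands a four-membered ring with one sulfur atom. Its ring atoms are C3, C4, S5 and C6, and C6 carries a methyl group. On the right-hand side of each reaction stands an open chain, in which C6, C3, C4 and S5 are joined in that sequence, with S5 at its end. S5-C6 breaks. S5-C4 rises to a double bond, C3-C6 rises to a double bond, and C4-C3 drops to a single bond. In both members and on both sides the changed group is bonded directly to C3, so it sits on an atom whose bonds change. C4 and C6 are the neighbours of C3, and S5 lies two bonds from C3. The atom of the group bonded to C3 stands next to the ring nitrogen in the 2-pyridyl member and next to the ring oxygen in the 2-furyl member.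

Gas phase and electronic energy are common to the four reaction energies; a difference of 1.0 kcal/mol or less is too close to call; above that, the lower reaction energy is the more negative or less positive one; either member's reaction energy is a difference between the reactant and the product, each at its lowest located minimum: right-hand side less left-hand side; the four numbers rest on the structures optimised at B3LYP-D3(BJ)/def2-SVP.

The 2-pyridyl member has a reaction energy of -1.7 kcal/mol at B3LYP/def2-SVP, the 2-furyl member one of -3.8 kcal/mol, so that the 2-furyl member lies 2.1 kcal/mol lower.

Taken at B3LYP-D3(BJ)/def2-SVP, the reaction energy is -2.4 kcal/mol in the 2-pyridyl member's case and -4.2 kcal/mol in the 2-furyl member's: a difference of 1.8 kcal/mol, and the 2-furyl member lies lower.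

The difference, the 2-furyl member's reaction energy less the 2-pyridyl member's, is itself a reaction energy: that of a formal exchange, the 2-furyl member's reaction run forwards and the 2-pyridyl member's run backwards.

The step from B3LYP/def2-SVP to B3LYP-D3(BJ)/def2-SVP changes the reaction energy of the 2-pyridyl member by -0.7 kcal/mol and that of the 2-furyl member by -0.4 kcal/mol; the difference between the two changes by 0.3 kcal/mol, from -2.1 kcal/mol to -1.8 kcal/mol.

In this class, where 54 pairs of 45 reactions are counted, 0.5 kcal/mol is the median size of a difference's change, 1.0 kcal/mol that of a reaction energy's shift; in eight pairs out of ten the change is 0.7 kcal/mol or less; ranking is possible at B3LYP/def2-SVP for 37 pairs: at B3LYP-D3(BJ)/def2-SVP the ranking comes out the same in 36, opposite in none, too close to call in 1; this pair is part of that count.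

Given a further pair from this class, estimate the difference at B3LYP-D3(BJ)/def2-SVP by the one at B3LYP/def2-SVP; eight times out of ten the two lie within 0.7 kcal/mol; the ranking is kept in 36 of 37 ranked pairs; single reaction energies are shifted at least twice as much, 1.0 kcal/mol against 0.5 kcal/mol in the median; what is measured is the change of level, not the error of either level.

In this pair the difference changes by 0.3 kcal/mol, within the rule's 0.7 kcal/mol; the 2-furyl member stays the lower member, at B3LYP/def2-SVP and at B3LYP-D3(BJ)/def2-SVP.

How often such an estimate holds was counted on some computed cases of the class; for further cases it may hold less often.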